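A: Read the reactant `C[C@:6]1(C=O)[O:4][CH2:10]1` as drawn. An epoxide ring of C6, O4 and C10; C6 bears a methyl group and a formyl group, and C10 is a methylene carbon bearing H10.

B: And the same molecule labelled for the other channel?

A: `O=[CH:5][C@:6]1([CH3:3])CO1`. There the methyl carbon is C3 with H3 on it, and the formyl carbon is C5, both bonded to C6.

B: What changes in channel 1?

A: C10-H10 breaks, C6-H10 forms and C6-C10 breaks. The reacting atoms make a ring of three atoms, and the product is the open chain `[CH-]=[O+][C@H](C)C=O`.

B: And in channel 2?

A: C3-H3 breaks, C5-H3 forms and C6-C5 breaks. The reacting atoms make a ring of four atoms. The product side is `C=C1CO1` with `C=O`, the epoxide ring kept.

B: What would one say from the structures alone?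

A: The forecaster reasoned that opening the small ring would help channel 1. It reasoned that the ring oxygen should support the carbon that gives up its hydrogen, and that the formyl group could take up charge gathering on the receiving carbon. For channel 2 the forecaster argued that a four-centre hydrogen transfer would be poorly aligned, and that the ring would gain a burden from the new double bond. The forecaster expected that channel 1 would have the distinctly lower barrier.

B: Then look at the saddle points. What do bond order and charge mean here?

A: A word on that: the charges are IAO charges and the bond orders are of Wiberg's kind, in the IAO basis, at B3LYP-D3(BJ)/def2-SVP on the data set's geometries. In channel 1, C10-H10 stands at 80% of its change in bond order at the transition state of channel 1, and C6-H10 stands at 76% of its change in bond order.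

B: How do the two bonds to hydrogen compare?

A: At the transition state of channel 1, C10-H10 and C6-H10 are about equally far along. For the ring bond, C6-C10 stands at 70% of its change in bond order at the transition state of channel 1.

B: The charges there?

A: The calculation gives -0.12 e on C10, 0.18 e on H10 and 0.10 e on C6.

B: Now channel 2.

A: There C3-H3 stands at 80% of its change in bond order at the transition state of channel 2, and C5-H3 stands at 71% of its change in bond order. For the bond to the formyl carbon, C6-C5 stands at 37% of its change in bond order.

B: Where does that bond stand beside the two bonds to H3?

A: At the transition state of channel 2, C3-H3 is further along than C6-C5, and at the transition state of channel 2, C6-C5 is less advanced than C5-H3. The calculation puts -0.21 e on C3 at the transition state of channel 2 and 0.11 e on H3.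

B: And the position of the two saddle points?

A: By the calculation, the transition state is late in both channels.

B: Energies, then. By which convention?

A: For the energies, what follows is electronic energy at ωB97X-D3/def2-TZVP in the gas phase wherever nothing else is named, with each barrier counted from the reactant as the data set optimised it. The energies at ωB97X-D3/def2-TZVP are those of the data set of Grambow, Pattanaik and Green; the set checked for each saddle point that the motion of the imaginary mode fits the bonds that change and reports no path followed down from any of them; bond orders, charges and any energy named at B3LYP-D3(BJ)/def2-SVP are ours, on the data set's geometries.

B: The barriers?

A: On which barrier stands where: the blind forecast that channel 1 would have the lower barrier holds: the barrier in electronic energy at ωB97X-D3/def2-TZVP in the gas phase (above the reactant as the data set optimised it) on channel 2, 94.1 kcal/mol, is higher than that on channel 1, 83.9 kcal/mol.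

B: And the gap?

A: The calculation finds that the barrier in electronic energy at ωB97X-D3/def2-TZVP in the gas phase (above the reactant as the data set optimised it) of channel 2 lies 10.2 kcal/mol above that of channel 1. On its size: the blind forecast of 15.0 kcal/mol for the gap by which channel 1 would lie below the other, both barriers taken in electronic energy at ωB97X-D3/def2-TZVP in the gas phase (above the reactant as the data set optimised it), came out 4.8 kcal/mol too large.

B: Do the reaction energies stand the same way round?

A: By the calculation, the reaction energy in electronic energy at ωB97X-D3/def2-TZVP in the gas phase (between the two sides as the data set optimised them) on channel 2, 38.9 kcal/mol, is lower than that on channel 1, 53.6 kcal/mol.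

B: What can be said of the outcome?

A: No winner is named among these channels: the data set holds further channels from this reactant that are not told here.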